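`O=[S:5]1(=O)[CH2:1][CH:8]=[CH:7][C@H:4]1Oc1ccccc1>>O=[S:5]=O.c1ccc(O/[CH:4]=[CH:7]\[CH:8]=[CH2:1])cc1`

`O=[S:5]1(=O)[CH2:1][CH:8]=[CH:7][C@@H:4]1c1cccc(F)c1>>O=[S:5]=O.Fc1cccc(/[CH:4]=[CH:7]\[CH:8]=[CH2:1])c1`

Each of the two reactions drawn here, read from left to right, is a cheletropic loss of sulfur dioxide from a 3-sulfolene to a diene.

Same in both: the reactant is a five-membered cyclic sulfone, a ring of one sulfur and four carbons, with two oxygens on the sulfur and one carbon-carbon double bond in the ring. Going round the ring by labels: S5, the methylene carbon C1, then C8 and C7, which share the double bond, then C4, which carries one hydrogen and the group. Two bonds break, C1-S5 and C4-S5, so S5 leaves the ring with both its oxygens as sulfur dioxide. The four carbons stay joined in one chain: C1-C8 rises to a double bond, C7-C4 rises to a double bond, and C8-C7 drops to a single bond. The other product is thus a diene with a methylene end at C1 and the group at C4, drawn cis to C8 across the C7-C4 double bond.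

The one change is the group on C4, which sits directly on a reacting atom. The phenoxy member has an oxygen on C4, and that oxygen carries a phenyl ring. The 3-fluorophenyl member has a benzene ring bonded to C4 through a ring carbon, with the fluorine meta to that carbon.

Either member's barrier starts from the reactant at its lowest located minimum; the kind of energy and the medium stay the same throughout: electronic energy, in the gas phase; the geometries come from B3LYP-D3(BJ)/def2-SVP for both levels; no lower barrier is named where the two lie within 1.0 kcal/mol. The phenoxy member comes to a barrier of 27.7 kcal/mol at M06-2X/def2-TZVP, the 3-fluorophenyl member to one of 31.9 kcal/mol: the phenoxy member has the lower barrier, by 4.2 kcal/mol. For the phenoxy member the barrier at ωB97M-V/def2-TZVP is 29.9 kcal/mol, for the 3-fluorophenyl member it is 34.7 kcal/mol; the phenoxy member's is the lower by 4.8 kcal/mol. Going from M06-2X/def2-TZVP to ωB97M-V/def2-TZVP, the barrier of the phenoxy member moves by +2.2 kcal/mol, that of the 3-fluorophenyl member by +2.8 kcal/mol; with its sign, as the 3-fluorophenyl member's barrier less the phenoxy member's, the gap reads +4.2 kcal/mol and then +4.8 kcal/mol: a move of 0.6 kcal/mol. Over 438 counted pairs, made of 294 reactions of this class, a barrier's move has a median size of 2.1 kcal/mol, a gap's move one of 0.2 kcal/mol, and eight of ten gaps move by no more than 0.4 kcal/mol; counted over the 280 pairs whose gap is called at M06-2X/def2-TZVP: the same order at ωB97M-V/def2-TZVP in 267, the other order in none, too close to call in 13; the count takes in this pair too. Should a further pair of this class come up, what the gap is at M06-2X/def2-TZVP serves as the estimate at ωB97M-V/def2-TZVP, and eight of ten stay within 0.4 kcal/mol of that; the barriers themselves move at least twice as far: 2.1 kcal/mol in the median against 0.2 kcal/mol; the 0.4 kcal/mol comes from the spread of the gaps' moves and says nothing of the error of either level. This pair's own move of the gap, 0.6 kcal/mol, lies beyond the 0.4 kcal/mol that covers eight cases of ten; and the order stands: the lower barrier is the phenoxy member's at M06-2X/def2-TZVP and at ωB97M-V/def2-TZVP.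

How often such an estimate holds was counted on some computed cases of the class; for further cases it may hold less often.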